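Which groups stand near the reacting atoms? The ring of `C[Si](C)(C)[C:4]1=[C:9](Cl)[CH2:7][N:6]=[N:5][CH2:1]1` has six atoms. A trimethylsilyl group sits on C4 and a chlorine on C9, and C4 and C9 are joined by the ring double bond. The methylene carbon C1 is attached to C4, and the methylene carbon C7 is attached to C9. N5 sits on C1 and N6 on C7, and the two nitrogens are joined by a double bond.

What has to change? The step as drawn is `C[Si](C)(C)[C:4]1=[C:9](Cl)[CH2:7][N:6]=[N:5][CH2:1]1>>C[Si](C)(C)[C:4]([C:9](Cl)=[CH2:7])=[CH2:1].[N:6]#[N:5]`.

As drawn, from left to right, this step is a retro-Diels-Alder loss of dinitrogen from a 3,6-dihydropyridazine to a diene.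

C7-N6 and C1-N5 break. C7-C9 and C4-C1 each rise to a double bond, N5-N6 rises to a triple bond, and C9-C4 drops to a single bond. N5 and N6 leave as dinitrogen.

What might one look for from the structures alone? The forecaster pictured both carbon-nitrogen bonds breaking in one concerted motion. One would expect a barrier in the typical range for dinitrogen loss from such a ring, somewhat lowered by the two substituents. The forecaster expected a markedly exothermic reaction, driven by dinitrogen formation and diene conjugation.

How high is the barrier? For the count, unless something else is named, an energy here is an electronic energy at ωB97M-V/def2-TZVP on geometries from B3LYP-D3(BJ)/def2-SVP in the gas phase, and a barrier is counted from the reactant at its lowest located minimum. The calculation finds a 13.7 kcal/mol barrier in electronic energy above the reactant at its lowest located minimum at ωB97M-V/def2-TZVP//B3LYP-D3(BJ)/def2-SVP in the gas phase. The blind forecast of 33.0 kcal/mol for the barrier in electronic energy above the reactant at its lowest located minimum at ωB97M-V/def2-TZVP//B3LYP-D3(BJ)/def2-SVP in the gas phase lies 19.3 kcal/mol over the calculated value.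

What happens to that barrier when the kind of energy changes? Zero-point energy comes first, and the count stands at an 11.8 kcal/mol barrier in electronic energy with zero-point energy above the reactant at its lowest located minimum at ωB97M-V/def2-TZVP//B3LYP-D3(BJ)/def2-SVP in the gas phase. Enthalpy comes next, with a 12.0 kcal/mol barrier in enthalpy above the reactant at its lowest located minimum at ωB97M-V/def2-TZVP//B3LYP-D3(BJ)/def2-SVP in the gas phase. The harmonic treatment of free energy brings an 11.9 kcal/mol barrier in free energy (harmonic, 1 atm) above the reactant at its lowest located minimum at ωB97M-V/def2-TZVP//B3LYP-D3(BJ)/def2-SVP in the gas phase.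

The treatment of low modes after Grimme gives each vibration an entropy between that of a harmonic oscillator and that of a free rotor, closer to the rotor the softer the vibration, while zero-point energy and enthalpy stay harmonic. This treatment yields an 11.9 kcal/mol barrier in free energy (low modes after Grimme, 1 atm) above the reactant at its lowest located minimum at ωB97M-V/def2-TZVP//B3LYP-D3(BJ)/def2-SVP in the gas phase.

The standard state is the last thing to vary. The harmonic treatment then has an 11.9 kcal/mol barrier in free energy (harmonic, 1 M) above the reactant at its lowest located minimum at ωB97M-V/def2-TZVP//B3LYP-D3(BJ)/def2-SVP in the gas phase. With low modes after Grimme, the same change gives an 11.9 kcal/mol barrier in free energy (low modes after Grimme, 1 M) above the reactant at its lowest located minimum at ωB97M-V/def2-TZVP//B3LYP-D3(BJ)/def2-SVP in the gas phase.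

From where is the barrier counted? A second starting point lies on the path itself, and the count from there comes to a 13.7 kcal/mol barrier in electronic energy above the minimum at the reactant end of the path at ωB97M-V/def2-TZVP//B3LYP-D3(BJ)/def2-SVP in the gas phase.

Where does the step lead? The path ends with a reaction energy of -35.4 kcal/mol in electronic energy between the minima at the two ends of the path at ωB97M-V/def2-TZVP//B3LYP-D3(BJ)/def2-SVP in the gas phase. The same path also shows a reaction energy of -30.7 kcal/mol in electronic energy between the minima at the two ends of the path at B3LYP-D3(BJ)/def2-SVP in the gas phase. Full separation brings a reaction energy of -33.8 kcal/mol in electronic energy between the separate, relaxed molecules of the two sides at ωB97M-V/def2-TZVP//B3LYP-D3(BJ)/def2-SVP in the gas phase. The blind forecast of -38.0 kcal/mol for the reaction energy in electronic energy between the separate, relaxed molecules of the two sides at ωB97M-V/def2-TZVP//B3LYP-D3(BJ)/def2-SVP in the gas phase lies 4.2 kcal/mol under the calculated value.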